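What can be read off before any energy enters? The drawing comes first: `C[Si](C)(C)C/[CH:1]=[CH:9]/[CH:5]=[CH2:8].N#C[C:2]#[CH:3]>>C[Si](C)(C)C[C@@H:1]1[CH:9]=[CH:5][CH2:8][CH:3]=[C:2]1C#N`. C1, one end of the diene, carries the trimethylsilylmethyl group, and C8, the other end, is a methylene end with no group on it. C9 and C5 lie between them and each bear one hydrogen. In the alkyne, C2 carries the cyano group and C3 carries a hydrogen. Two bonds form, C1-C2 and C8-C3. C5-C9 rises to a double bond, while C8-C5 and C9-C1 drop to a single bond and C2-C3 drops from a triple to a double bond. The product has a six-membered ring.

The step drawn here, read from left to right, is a Diels-Alder reaction with an alkyne as the dienophile.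

A sceptic has three things to ask here. How high is the barrier? Above which starting point is it counted? And what happens to the number when the same structures are treated at another level?

Any answer needs its terms fixed in advance: unless the sentence names something else, read every energy as electronic energy at ωB97M-V/def2-TZVP on geometries from B3LYP-D3(BJ)/def2-SVP in the gas phase and every barrier as measured from the separated molecules. On those terms the calculation arrives at a 17.1 kcal/mol barrier above the separated molecules, in electronic energy at ωB97M-V/def2-TZVP//B3LYP-D3(BJ)/def2-SVP in the gas phase.

Is that the one number to quote? The two partners also form a complex, a minimum at the reactant end of the path, and the same saddle point counted from there stands at a 17.7 kcal/mol barrier above the complex of the two partners, in electronic energy at ωB97M-V/def2-TZVP//B3LYP-D3(BJ)/def2-SVP in the gas phase.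

How far apart do the two zeros lie on the surface where the structures were optimised? Counted from the complex of the two partners the barrier in electronic energy at B3LYP-D3(BJ)/def2-SVP in the gas phase is 2.2 kcal/mol higher than counted from the separated molecules. One caution: in a basis of this size each partner borrows the other's basis functions once the two are close, which lowers the complex and the transition state by a few kcal/mol against the separated molecules (basis-set superposition).

What remains open is the level, with every structure kept in place. The barrier in electronic energy above the separated molecules in the gas phase, always with the saddle point and the minima on both sides as optimised at B3LYP-D3(BJ)/def2-SVP, comes to 8.8 kcal/mol at B3LYP-D3(BJ)/def2-SVP, 13.3 kcal/mol at M06-2X/6-31G(d), 9.3 kcal/mol at PBE0-D3(BJ)/def2-TZVP, 15.5 kcal/mol at ωB97X-D/6-311+G(d,p) and 17.1 kcal/mol at ωB97M-V/def2-TZVP.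

How large is each shift against the level that supplied the geometries? Taking them in turn, in electronic energy in the gas phase, the change from B3LYP-D3(BJ)/def2-SVP to M06-2X/6-31G(d)//B3LYP-D3(BJ)/def2-SVP raises the barrier, counted from the separated molecules, by 4.5 kcal/mol. Next, in electronic energy in the gas phase, the change from B3LYP-D3(BJ)/def2-SVP to PBE0-D3(BJ)/def2-TZVP//B3LYP-D3(BJ)/def2-SVP moves the barrier, counted from the separated molecules, by 0.5 kcal/mol: the two values count as about the same. And for the remaining comparison, in electronic energy in the gas phase, the change from B3LYP-D3(BJ)/def2-SVP to ωB97X-D/6-311+G(d,p)//B3LYP-D3(BJ)/def2-SVP raises the barrier, counted from the separated molecules, by 6.7 kcal/mol.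

One question is left: where does the step lead, once the ring is closed? The step has a reaction energy that comes to -64.3 kcal/mol between the minima at the two ends of the path, in electronic energy at ωB97M-V/def2-TZVP//B3LYP-D3(BJ)/def2-SVP in the gas phase. It also has a reaction energy that comes to -61.8 kcal/mol between the minima at the two ends of the path, in electronic energy at B3LYP-D3(BJ)/def2-SVP in the gas phase.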